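Let us start with the bonds, and you can follow them on `CC(O)(C[N:4]=[CH2:7])[NH:6][CH3:9]>>CC(O)(C[NH:4][CH3:7])[N:6]=[CH2:9]`. C9-H9 breaks and N6-H6 breaks. C7-H9 forms and N4-H6 forms. So two hydrogens leave one end of the molecule and arrive at the other. Which end gives them up? The methylamino group: N6 carries H6, and the methyl carbon C9 carries H9. Which end takes them? The imine group, where N4 is double-bonded to the methylene carbon C7. While the hydrogens cross, C9-N6 rises to a double bond, and C7-N4 drops to a single bond. The reactant `C=NCC(C)(O)NC` turns into `C=NC(C)(O)CNC`: the imine and the methylamine have changed places on the carbon skeleton, and the carbon that bears the hydroxyl group and the methyl group keeps all its neighbours.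

What do the reacting atoms look like at the saddle point? They form a ring of six atoms: C9, H9, C7, N4, H6 and N6. The saddle point and the minima on both sides of it were optimised at B3LYP-D3(BJ)/def2-SVP in the gas phase. The other levels you will meet are single points on those geometries.

Now the questions that the drawing leaves open. How high is the barrier for passing two hydrogens across in the same step? And how does that number read when you name another level beside it? Before any energy, you need the convention: what follows is electronic energy at B3LYP-D3(BJ)/def2-SVP in the gas phase wherever nothing else is named, with each barrier counted from the minimum at the reactant end of the path.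

Take the geometry's own level to begin with, where the saddle point has a 50.8 kcal/mol barrier in electronic energy above the minimum at the reactant end of the path at B3LYP-D3(BJ)/def2-SVP in the gas phase. Next, on the same structures, you obtain a 52.0 kcal/mol barrier in electronic energy above the minimum at the reactant end of the path at B3LYP/def2-SVP//B3LYP-D3(BJ)/def2-SVP in the gas phase. The third level in our row returns a 57.9 kcal/mol barrier in electronic energy above the minimum at the reactant end of the path at M06-2X/def2-TZVP//B3LYP-D3(BJ)/def2-SVP in the gas phase. The fourth one yields a 57.2 kcal/mol barrier in electronic energy above the minimum at the reactant end of the path at ωB97M-V/def2-TZVP//B3LYP-D3(BJ)/def2-SVP in the gas phase.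

What about the energy of the step as a whole? At the geometry's own level the calculation finds a reaction energy in electronic energy between the minima at the two ends of the path at B3LYP-D3(BJ)/def2-SVP in the gas phase that comes to 5.7 kcal/mol. Beside it stands a reaction energy in electronic energy between the minima at the two ends of the path at B3LYP/def2-SVP//B3LYP-D3(BJ)/def2-SVP in the gas phase that comes to 5.7 kcal/mol. Then you have a reaction energy in electronic energy between the minima at the two ends of the path at M06-2X/def2-TZVP//B3LYP-D3(BJ)/def2-SVP in the gas phase that comes to 6.7 kcal/mol. The row closes with a reaction energy in electronic energy between the minima at the two ends of the path at ωB97M-V/def2-TZVP//B3LYP-D3(BJ)/def2-SVP in the gas phase that comes to 6.5 kcal/mol.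

Now set each barrier against that of the geometry's own level, in the same order. In electronic energy in the gas phase, the change from B3LYP-D3(BJ)/def2-SVP to B3LYP/def2-SVP//B3LYP-D3(BJ)/def2-SVP raises the barrier, counted from the minimum at the reactant end of the path, by 1.2 kcal/mol. In electronic energy in the gas phase, the change from B3LYP-D3(BJ)/def2-SVP to M06-2X/def2-TZVP//B3LYP-D3(BJ)/def2-SVP raises the barrier, counted from the minimum at the reactant end of the path, by 7.2 kcal/mol. In electronic energy in the gas phase, the change from B3LYP-D3(BJ)/def2-SVP to ωB97M-V/def2-TZVP//B3LYP-D3(BJ)/def2-SVP raises the barrier, counted from the minimum at the reactant end of the path, by 6.4 kcal/mol.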